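How high is the barrier of this step, and which of its many numbers deserves the name "the barrier"?

Let us begin with the drawing: `CC[N:8]=[N+:7]=[N-:2].COC(=O)OC[C:1]#[CH:9]>>CC[n:8]1[n:7][n:2][c:1](COC(=O)OC)[cH:9]1`. On the azide, N8 carries an ethyl group, N7 is the middle nitrogen and N2 is the terminal nitrogen. On the alkyne, C9 carries a hydrogen, and C1 carries the methylene group of the methyl carbonate. Two bonds form, N8-C9 and N2-C1. The product holds a five-membered ring of three nitrogen atoms and two carbon atoms.

The step drawn here, read from left to right, is a 1,3-dipolar cycloaddition of an azide to an alkyne.

From the structures alone, one would expect the azide to bend out of its linear shape and the alkyne to distort toward the ring. The forecaster judged that neither partner was electronically activated, and it expected no strong match between them to ease the climb. The forecaster argued that two pi bonds would give way to two sigma carbon-nitrogen bonds. It thought of the azide as a high-energy group and expected the step to release energy.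

Now we need a convention before we can quote anything.

The setting, unless another is named: electronic energy, ωB97M-V/def2-TZVP//B3LYP-D3(BJ)/def2-SVP, the gas phase, with a barrier measured from the separated molecules.

On that footing, the calculation finds a 17.0 kcal/mol barrier at ωB97M-V/def2-TZVP//B3LYP-D3(BJ)/def2-SVP in the gas phase, in electronic energy, above the separated molecules.

The blind forecast of 25.0 kcal/mol for the barrier in electronic energy above the separated molecules at ωB97M-V/def2-TZVP//B3LYP-D3(BJ)/def2-SVP in the gas phase came out 8.0 kcal/mol too high.

That bare electronic energy is only the start, so let us walk through the other kinds of energy at the same saddle point. With the zero-point term, the step shows a 17.6 kcal/mol barrier at ωB97M-V/def2-TZVP//B3LYP-D3(BJ)/def2-SVP in the gas phase, in electronic energy with zero-point energy, above the separated molecules. Next comes a 17.3 kcal/mol barrier at ωB97M-V/def2-TZVP//B3LYP-D3(BJ)/def2-SVP in the gas phase, in enthalpy, above the separated molecules. Free energy is the next kind, and it arrives as a 29.7 kcal/mol barrier at ωB97M-V/def2-TZVP//B3LYP-D3(BJ)/def2-SVP in the gas phase, in free energy (harmonic, 1 atm), above the separated molecules. Its low modes can be handled differently, which brings a 30.7 kcal/mol barrier at ωB97M-V/def2-TZVP//B3LYP-D3(BJ)/def2-SVP in the gas phase, in free energy (low modes after Grimme, 1 atm), above the separated molecules.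

A standard state fixes the concentration at which every species is counted, and for dissolved species the convention is a molar concentration, not the pressure of a gas. On the molar scale, the harmonic treatment brings a 27.8 kcal/mol barrier at ωB97M-V/def2-TZVP//B3LYP-D3(BJ)/def2-SVP in the gas phase, in free energy (harmonic, 1 M), above the separated molecules. The low-mode treatment on that scale brings a 28.8 kcal/mol barrier at ωB97M-V/def2-TZVP//B3LYP-D3(BJ)/def2-SVP in the gas phase, in free energy (low modes after Grimme, 1 M), above the separated molecules.

Now hold the structures still and change only the level of theory.

Keeping the structures of the saddle point and of the minima on both sides as B3LYP-D3(BJ)/def2-SVP gave them, the barrier in electronic energy above the separated molecules in the gas phase is 11.6 kcal/mol at B3LYP-D3(BJ)/def2-SVP, 16.9 kcal/mol at M06-2X/6-311+G(d,p), 15.1 kcal/mol at M06-2X/6-31G(d), 19.1 kcal/mol at ωB97X-D/def2-TZVP and 17.0 kcal/mol at ωB97M-V/def2-TZVP.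

Each of these can also be read as a step away from the level that supplied the geometries.

In electronic energy in the gas phase, the change from B3LYP-D3(BJ)/def2-SVP to M06-2X/6-31G(d)//B3LYP-D3(BJ)/def2-SVP raises the barrier, counted from the separated molecules, by 3.5 kcal/mol.

In electronic energy in the gas phase, the change from B3LYP-D3(BJ)/def2-SVP to M06-2X/6-311+G(d,p)//B3LYP-D3(BJ)/def2-SVP raises the barrier, counted from the separated molecules, by 5.3 kcal/mol.

In electronic energy in the gas phase, the change from B3LYP-D3(BJ)/def2-SVP to ωB97X-D/def2-TZVP//B3LYP-D3(BJ)/def2-SVP raises the barrier, counted from the separated molecules, by 7.5 kcal/mol.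

Continuum solvents come last.

Going from the gas phase to a conductor-like polarizable continuum model of acetonitrile at B3LYP-D3(BJ)/def2-SVP, in electronic energy, raises the barrier, counted from the separated molecules, by 1.7 kcal/mol.

For the second acetonitrile model, going from the gas phase to the SMD (solvation model based on density) continuum model of acetonitrile at B3LYP-D3(BJ)/def2-SVP, in electronic energy, moves the barrier, counted from the separated molecules, by 0.6 kcal/mol: the two values count as about the same.

For toluene, going from the gas phase to the SMD (solvation model based on density) continuum model of toluene at B3LYP-D3(BJ)/def2-SVP, in electronic energy, moves the barrier, counted from the separated molecules, by 0.3 kcal/mol: the two values count as about the same.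

That leaves the place where the step ends up.

The step ends with a -72.4 kcal/mol reaction energy at ωB97M-V/def2-TZVP//B3LYP-D3(BJ)/def2-SVP in the gas phase, in electronic energy, between the minima at the two ends of the path.

The same path shows a -69.9 kcal/mol reaction energy at B3LYP-D3(BJ)/def2-SVP in the gas phase, in electronic energy, between the minima at the two ends of the path.

The separate molecules show a -79.7 kcal/mol reaction energy at ωB97M-V/def2-TZVP//B3LYP-D3(BJ)/def2-SVP in the gas phase, in electronic energy, between the separate, relaxed molecules of the two sides.

The blind forecast of -61.0 kcal/mol for the reaction energy in electronic energy between the separate, relaxed molecules of the two sides at ωB97M-V/def2-TZVP//B3LYP-D3(BJ)/def2-SVP in the gas phase came out 18.7 kcal/mol too high.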